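What the forecaster could see was the pair of drawn structures, the list of bonds that change, and the method to be applied; no energy, length or bond order was available to it. The reactant `Clc1ccc([C:7](=[CH2:5])/[CH:2]=[CH:1]\[CH3:8])cc1` carries a chlorophenyl ring on C7. C7 is doubly bonded to the terminal methylene C5 and singly bonded to C2, C2 is doubly bonded to C1, and C1 bears the methyl carbon C8. The product is `Clc1ccc(/[C:7]([CH3:5])=[CH:2]/[CH:1]=[CH2:8])cc1`. Between the two drawings H8 leaves C8 and arrives at C5: H8-C8 breaks and H8-C5 forms. In the drawn skeleton C8-C1 rises to a double bond and C2-C7 rises to a double bond. C1-C2 drops to a single bond, and C7-C5 drops to a single bond.

The forecaster reasoned that this would be a pericyclic hydrogen shift across the diene, passing through no intermediate. It reasoned that the barrier should be governed mainly by the cost of bringing the chain into a cyclic arrangement and of stretching the carbon-hydrogen bond. The forecaster thought that substituents would matter only slightly, since ring and chlorine are remote from the migrating hydrogen. The aryl group might, in the forecaster's view, take a small amount off the barrier of the parent diene. The forecaster judged the product to be somewhat the more stable side, because its new double bond would be internal and trisubstituted. From this it expected the breaking bond to C8 to be slightly the shorter of the two partial bonds at the saddle point. The transition state as a whole was expected to be central.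

The geometry of the hydrogen in flight comes first. On the receiving side the optimised saddle point has H8-C5 at 1.43 Å at the transition state, against H8-C5 at 1.10 Å at the product end of the path. For this forming bond, the blind forecast of 1.45 Å for H8-C5 at the transition state came out 0.02 Å too long, which counts as a hit. On the donating side the starting value is H8-C8 at 1.10 Å at the reactant end of the path, and the calculation locates H8-C8 at 1.43 Å at the transition state. The forecast of 1.40 Å for H8-C8 came out 0.03 Å too short, which counts as a hit.

The height of the saddle point needs a convention: unless something else is named, an energy here is an electronic energy at ωB97M-V/def2-TZVP on geometries from B3LYP-D3(BJ)/def2-SVP in the gas phase, and a barrier is counted from the reactant at its lowest located minimum. The hydrogen shift is computed to have a barrier of 36.6 kcal/mol in electronic energy above the reactant at its lowest located minimum at ωB97M-V/def2-TZVP//B3LYP-D3(BJ)/def2-SVP in the gas phase. Regarding that energy, the blind forecast of 37.0 kcal/mol for the barrier in electronic energy above the reactant at its lowest located minimum at ωB97M-V/def2-TZVP//B3LYP-D3(BJ)/def2-SVP in the gas phase came out 0.4 kcal/mol too high, which counts as a hit.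

There remains the place of the saddle point between the two ends. A definition is required here: by bond order is meant the Wiberg bond order in the IAO basis, by charge the IAO charge, at B3LYP-D3(BJ)/def2-SVP. The two partial bonds to hydrogen show a bond order of 0.46 for H8-C5 at the transition state and a bond order of 0.46 for H8-C8. Expressed as progress, the two forming and breaking bonds have made 50% of their change in bond order on average. As to position along the path, the blind forecast that the transition state would be central holds: the transition state is central.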